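`C/C=[C:4](/O)[CH:9](N)[C-:5]=[NH2+:7]`

C4-C5 has to be made and C4-C9 broken in `C/C=[C:4](/O)[CH:9](N)[C-:5]=[NH2+:7]>>C/C=[C:4](O)\[C:5]([NH2:7])=[CH:9]/N`: what barrier does this step have, and where does it stand among the steps of its class? In this step, as in every member of its class, a carbon-carbon bond forms, a carbon-carbon bond breaks, a carbon-carbon single bond becomes a double bond and a carbon-nitrogen double bond becomes a single bond; the members are steps that start from one molecule, all from a public data set and recomputed here. In the steps of one class the same bonds change and the same ones share an atom; the members have at most 10 non-hydrogen atoms. The reactant `C/C=[C:4](/O)[CH:9](N)[C-:5]=[NH2+:7]` is an uncharged molecule with two formal charges, a negative one on C5 and a positive one on N7. C4 carries a hydroxyl group and is double-bonded to a carbon that bears a methyl group; its third bond goes to C9. C9 stands between C4 and C5 and also carries one hydrogen and an amino group. C5 has two neighbours, C9 and N7, and N7 carries two hydrogens. In the step, C4-C9 breaks and C4-C5 forms, which transfers C4 with its substituents from C9 to C5. C5-N7 drops to a single bond, and C5-C9 rises to a double bond. The product `C/C=[C:4](O)\[C:5]([NH2:7])=[CH:9]/N` has no formal charges. It is a diene, with C4-C5 as the new single bond between its two carbon-carbon double bonds. C5 now bears C4, C9 and the amino group of N7, while C9 bears one hydrogen and its amino group. Electronic energies in the gas phase, barriers from the minimum at the reactant end of the path; both levels on geometries from B3LYP-D3(BJ)/def2-SVP. This step's barrier is 22.5 kcal/mol at M06-2X/def2-TZVP and 25.7 kcal/mol at ωB97M-V/def2-TZVP: it moves by +3.2 kcal/mol. For that change the class's median is +2.1 kcal/mol over 137 steps computed alike; eight of ten lie between +1.2 kcal/mol and +2.8 kcal/mol; this step lies over the upper end of that span. Take the barrier at M06-2X/def2-TZVP of a next step computed alike and add the median of its class; the barrier at ωB97M-V/def2-TZVP should lie within 0.9 kcal/mol of that: the sum lay that near in eight of ten or more of the steps counted. Left as it stands, this step's 22.5 kcal/mol at M06-2X/def2-TZVP lies 3.2 kcal/mol from its barrier at ωB97M-V/def2-TZVP; the class's median added gives a sum of 24.6 kcal/mol, 1.1 kcal/mol away: outside the allowance. This step belongs to the 137 steps counted.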